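Start with what sits on the reacting carbons, reading the step as drawn: `CO[C:2]1=[C:9](OC)[C@@H:7](c2ccco2)[C:8]1=O>>CO[C:2](/[C:9](OC)=[CH:7]\c1ccco1)=[C:8]=O`. C2 and C9 each carry a methoxy group, joined through its oxygen, and these two carbons are the ends of the double bond in the ring. C7 carries one hydrogen and a furan ring, attached through the furan carbon next to the furan oxygen. C8 carries the carbonyl oxygen and no other substituent. The molecule on the left is built on a four-membered ring of carbon atoms with a ketone in it. Going round that ring, the atoms run C2, C9, C7, C8 and back to C2. So the furan-bearing carbon sits directly between C9, with its methoxy group, and the carbonyl carbon C8. C7 is also the one stereocentre of the reactant. The furan ring stays out of the bond changes: all of its own bonds stand as drawn on both sides of the arrow.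

The step drawn here, read from left to right, is an electrocyclic ring opening of a cyclobutenone to a vinylketene.

Now the bookkeeping, bond by bond. C8-C7 breaks, so the ring opens and the furan-bearing carbon parts from the carbonyl carbon. C8-C2 rises to a double bond, and C8 becomes the central carbon of the ketene, with a double bond on each side: one to C2, one to its oxygen. C2-C9 drops to a single bond. C9-C7 rises to a double bond. That makes one bond broken and three bonds changed in order, and no atom is gained or lost, so the product is an isomer of the reactant.

Read the molecule on the right along its chain. The ketene end has C2 carrying its methoxy group, and C2 is tied by a single bond to C9. C9 keeps the second methoxy group and is now an alkene carbon. At the far end of that alkene stands C7, with its hydrogen and its furan ring, and three neighbours in all. Each methoxy group therefore sits on one side of the C2-C9 single bond, and the furan ring sits on the end of the chain.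

A bond's progress is the share made of its change in Wiberg bond order from end to end of the path; the energies, electronic, in the gas phase, at B3LYP-D3(BJ)/def2-SVP, count from the minimum at the reactant end of the path. 25.5 kcal/mol is the barrier, +14.5 kcal/mol the reaction energy. The saddle point in numbers: C8-C7 2.27 Å (bond order 0.30). The breaking bond has come 68% of its way at the saddle point; the 632 steps of its class computed alike show a median of 59%, eight of ten between 56% and 63%: this step lies over the upper end of that span. These steps split at their median reaction energy, -1.5 kcal/mol: the half with the lower reaction energies has its saddle points at a median of 58%, the other half at 60%: in this class the bonds have come less far at the saddle points of the steps with the lower reaction energies; this step is of the half with the higher reaction energies. Its class beside two others computed alike, in the order of their median reaction energies; each gives that median and the median of how far the bonds have come at the saddle points: 222 steps of the kind a diimide reduction of an alkene: -71.4 kcal/mol, 21%; 53 steps of the kind a [2+2] cycloaddition of a ketene with an alkene to a cyclobutanone: -28.4 kcal/mol, 41%; this step's own class, 632 steps: -1.5 kcal/mol, 59%.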